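`CC(=O)[N-:3]/[N+:2](C)=[N:6]/C(F)F.CS[C:5]#[CH:7]`

The ring comes first: at the transition state the reacting atoms form a ring of five atoms, and going round it they are N3, N2, N6, C7 and C5. Three of these are the nitrogens of the chain on the left, and the other two are the carbons of the triple bond. The step as drawn, with labels: `CC(=O)[N-:3]/[N+:2](C)=[N:6]/C(F)F.CS[C:5]#[CH:7]>>CS[C:5]1=[CH:7][N:6](C(F)F)[N:2](C)[N:3]1C(C)=O`. As drawn, from left to right, this step is a 1,3-dipolar cycloaddition of an azimine to an alkyne.

Reading the left side atom by atom. In `CC(=O)[N-:3]/[N+:2](C)=[N:6]/C(F)F`, N3 carries the acetyl group and the formal negative charge. N2, in the middle of the chain, carries a methyl group and the formal positive charge. N6 carries the difluoromethyl group and is double-bonded to N2. In `[CH:7]#[C:5]SC`, C5 carries the methylthio group, C7 is the terminal carbon with its hydrogen, and C7-C5 is drawn as a triple bond.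

The right side, `CS[C:5]1=[CH:7][N:6](C(F)F)[N:2](C)[N:3]1C(C)=O`, has a five-membered ring with three nitrogens in a row, and each nitrogen keeps its group. The formal charges of the left side are gone there. Two bonds form, N6-C7 and N3-C5, so the terminal carbon ends up on N6 and the sulfur-bearing carbon on N3. N6-N2 drops to a single bond. C7-C5 is drawn as a double bond on the right, and N3-N2 is drawn single on both sides.

Conventions, for later me: energies are given in electronic energy at B3LYP-D3(BJ)/def2-SVP in the gas phase, unless something else is named, and a barrier is counted from the complex of the two partners. The bond orders are of Wiberg's kind, in the IAO basis and the charges are IAO charges.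

Now the two new bonds, N6-C7 and N3-C5: at 24% of the stretch of the path in which the bonds change the electronic energy at B3LYP-D3(BJ)/def2-SVP in the gas phase is 10.3 kcal/mol above the complex of the two partners, with N6-C7 at 2.29 Å (bond order 0.16), N3-C5 at 2.56 Å (0.11).

Where does the transition state lie? The transition state comes at 42% of the stretch of the path in which the bonds change.

How high is the climb to it? The calculation gives a barrier in electronic energy above the complex of the two partners at B3LYP-D3(BJ)/def2-SVP in the gas phase that comes to 12.8 kcal/mol. Right beside that stands a barrier in electronic energy above the complex of the two partners at ωB97M-V/def2-TZVP//B3LYP-D3(BJ)/def2-SVP in the gas phase that comes to 16.9 kcal/mol.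

How far have the two new bonds come at the transition state? The two forming bonds have made 30% of their change in bond order at the transition state, on average: by that measure (under 40% early, over 60% late) it is early; where it lies on the way, in per cent of the stretch, is another measure.

Do N6-C7 and N3-C5 change together, or one after the other? Along the path N6-C7 changes before N3-C5. Put on the path, N6-C7 reaches half of its change at 49% of the stretch of the path in which the bonds change, and N3-C5 reaches half of its change at 70% of that stretch. The path runs in one stage.

Then look again at N6-C7 and N3-C5: at 99% of the stretch of the path in which the bonds change the electronic energy at B3LYP-D3(BJ)/def2-SVP in the gas phase is 28.1 kcal/mol below the complex of the two partners, with N6-C7 at 1.44 Å (bond order 1.04), N3-C5 at 1.63 Å (0.90).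

The point at 99% of that stretch is not the path's end: its energy stands 29.4 kcal/mol above the minimum at the product end of the path. The whole step carries a -57.5 kcal/mol reaction energy in electronic energy between the minima at the two ends of the path at B3LYP-D3(BJ)/def2-SVP in the gas phase.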